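Let us start with what stands on the board. We write the isobutyl member as `CC(C)C[C:3]([C:1](C)=[O:2])=[C:6]=[O:8].[CH:7]#[CH:5]>>CC(C)C[c:3]1[c:1](C)[o:2][cH:7][cH:5][c:6]1=[O:8]` and the trifluoromethyl member as `C[C:1](=[O:2])[C:3](C(F)(F)F)=[C:6]=[O:8].[CH:7]#[CH:5]>>C[c:1]1[o:2][cH:7][cH:5][c:6](=[O:8])[c:3]1C(F)(F)F`. The four atoms O2, C1, C3 and C6 make one chain in both drawings. C1 carries a methyl group and O2, and C6 carries O8. Acetylene brings in C7 and C5. Two bonds form, O2-C7 and C6-C5. The product as drawn is a six-membered ring. The one thing we have changed sits on C3. That atom gains no new neighbour, and it stands directly beside C6, which does. In one member C3 bears the isobutyl group through its methylene carbon; in the other C3 bears a carbon with three fluorines.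

What should these groups do? The forecaster reasoned that acetylene would supply electrons and that the chain would accept them. It reasoned that the barrier would depend mainly on how electrophilic the two ends of the chain would be. The forecaster expected the isobutyl group to reduce that electrophilicity slightly. It expected the trifluoromethyl group to pull density out of the chain. The forecaster thought a group on the conjugated path would act directly on the ends. It expected the lower barrier for the trifluoromethyl member, and it guessed a size for the gap.

Barriers are counted from the separated molecules; unless something else is named they are given in electronic energy, in the gas phase, at ωB97M-V/def2-TZVP//B3LYP-D3(BJ)/def2-SVP. On the direction of the difference, the blind forecast that the trifluoromethyl member would have the lower barrier holds: the barrier in electronic energy above the separated molecules at ωB97M-V/def2-TZVP//B3LYP-D3(BJ)/def2-SVP in the gas phase for the isobutyl member, 24.6 kcal/mol, is higher than that for the trifluoromethyl member, 22.4 kcal/mol. The blind forecast of 2.5 kcal/mol for the gap by which the trifluoromethyl member would lie below the other, both barriers taken in electronic energy above the separated molecules at ωB97M-V/def2-TZVP//B3LYP-D3(BJ)/def2-SVP in the gas phase, came out 0.3 kcal/mol too large, which counts as a hit. Going from one member to the other, the barrier in electronic energy above the separated molecules at ωB97M-V/def2-TZVP//B3LYP-D3(BJ)/def2-SVP in the gas phase of the isobutyl member lies 2.2 kcal/mol above that of the trifluoromethyl member.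

We turn now to the transition states and ask how far each bond has come. Here by bond order is meant the Wiberg bond order in the IAO basis, at B3LYP-D3(BJ)/def2-SVP. The group stands on C3, right beside C6. The bond to ask about is C6-C5, and then O2-C7 at the other end of the chain. The two members are about the same in the O2-C7 distance, the C6-C5 distance, the share of its change in bond order that O2-C7 has made and the share of its change in bond order that C6-C5 has made, all at the transition state. Inside the trifluoromethyl member, at the transition state of the trifluoromethyl member, C6-C5 is further along than O2-C7. Now we step back and place each saddle point on its path. The transition state is early in both members.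

Where does each step end? The drawings give us `Cc1occc(=O)c1CC(C)C` and `Cc1occc(=O)c1C(F)(F)F`. The reaction energy in electronic energy between the separate, relaxed molecules of the two sides at ωB97M-V/def2-TZVP//B3LYP-D3(BJ)/def2-SVP in the gas phase for the trifluoromethyl member, -56.4 kcal/mol, is higher than that for the isobutyl member, -59.4 kcal/mol.

How far does the difference between the members hang on the level? On the board beside those figures we write that the barrier in electronic energy above the separated molecules at B3LYP-D3(BJ)/def2-SVP in the gas phase for the trifluoromethyl member, 15.1 kcal/mol, is lower than that for the isobutyl member, 18.2 kcal/mol.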